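Start with the drawing, `C[C:3](C)([O:6]N)[C:7](O)=[O:2]>>C[C:3]1(C)[O:2][C@:7]1(O)[O:6]N`: the reacting carbon C3 carries two methyl groups and O6, and its neighbour C7 is the carbon of a carboxylic acid group. What changes in this step is this: two carbon-oxygen bonds form, a carbon-oxygen bond breaks and a carbon-oxygen double bond becomes a single bond; the class of this step holds steps that start from one molecule, taken from two public data sets and computed anew, that share one pattern of such changes with it. Of a structure only the changing bonds, and which of them have an atom in common, decide on membership; 10 non-hydrogen atoms is the largest member's size.

Note to self on the reactant: it is one neutral molecule, with no formal charge anywhere and no partner in the step. C3 is a tertiary carbon with no hydrogen on it. O6 belongs to an aminooxy group, a single oxygen linking C3 to an amino nitrogen. On C7 sit a hydroxyl group and the carbonyl oxygen O2, and that carbonyl is the only double bond in the molecule. Four atoms are in play: C3, O6, C7 and O2. C3-O6 breaks and C7-O6 forms, which hands the aminooxy group from C3 over to the acid carbon. C3-O2 forms and C7-O2 drops to a single bond, leaving the former carbonyl oxygen bridging the two carbons. At the saddle point the reacting atoms form a ring of four atoms. What is new in the product is a three-membered ring, an epoxide made of C3, O2 and C7, with C7 now carrying three oxygens: O2, O6 and the hydroxyl oxygen.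

The geometries come from B3LYP-D3(BJ)/def2-SVP; the barriers, electronic energies in the gas phase, count from the minimum at the reactant end of the path. This step's barrier reads 66.3 kcal/mol at B3LYP/def2-SVP and 66.5 kcal/mol at B3LYP-D3(BJ)/def2-SVP, a move by +0.2 kcal/mol. Of its class 72 steps are computed alike: for them that move has a median of -0.2 kcal/mol, and eight of ten lie between -0.8 kcal/mol and +0.4 kcal/mol: this step lies inside that span. In the median the class hardly moves, by -0.2 kcal/mol: what matters is the allowance; for a next step computed alike expect the barrier at B3LYP-D3(BJ)/def2-SVP within 0.6 kcal/mol of its barrier at B3LYP/def2-SVP plus the class's median: in the class itself that held for eight of ten or more of the steps. This step's own barriers, 66.3 kcal/mol at B3LYP/def2-SVP and 66.5 kcal/mol at B3LYP-D3(BJ)/def2-SVP, differ by 0.2 kcal/mol; the sum with the median, 66.1 kcal/mol, is 0.4 kcal/mol off, within the allowance; for this one step adding the median widens the miss. This step is itself among the 72 steps counted.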